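Notes to self on the ring opening `C=[C:7]1[C:8](O)=[CH:5][NH:4]1>>[H]/[N:4]=[CH:5]/[C:8](O)=[C:7]=C`. Start from the drawing. The reactant `C=[C:7]1[NH:4][CH:5]=[C:8]1O` is a ring of four atoms: N4, C5, C8 and C7. N4 carries a hydrogen and is bonded to both C5 and C7. C8 carries the hydroxyl group and is drawn with a double bond to C5. C7 carries a methylene group outside the ring, joined by a double bond. C5 has just a hydrogen.

The product `[H]/[N:4]=[CH:5]/[C:8](O)=[C:7]=C` is an open chain, so one ring bond has to go. N4-C7 breaks. N4-C5 rises to a double bond, which leaves an imine end still holding its hydrogen on nitrogen. C8-C5 drops to a single bond. C8-C7 rises to a double bond, and with the methylene group still doubly bonded to C7 that carbon now sits in the middle of two cumulated double bonds. The hydroxyl group stays on C8 throughout. At the saddle point the reacting atoms form a ring of four atoms.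

The geometries of the saddle point and of the minima on both sides were optimised at B3LYP-D3(BJ)/def2-SVP; any other level here is a single point on those geometries.

Questions to keep open. How high is the climb to the saddle point? How does the number differ between levels? What does the opening give back in energy?

Convention for everything below: energies are given in electronic energy at B3LYP-D3(BJ)/def2-SVP in the gas phase, unless something else is named, and a barrier is counted from the minimum at the reactant end of the path. For the climb, the geometry's own level yields a 31.2 kcal/mol barrier in electronic energy above the minimum at the reactant end of the path at B3LYP-D3(BJ)/def2-SVP in the gas phase. Across the whole step it comes to a -6.3 kcal/mol reaction energy in electronic energy between the minima at the two ends of the path at B3LYP-D3(BJ)/def2-SVP in the gas phase.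

Next, the same name without the dispersion term, where the single points return a 31.3 kcal/mol barrier in electronic energy above the minimum at the reactant end of the path at B3LYP/def2-SVP//B3LYP-D3(BJ)/def2-SVP in the gas phase. As for the shift, in electronic energy in the gas phase, the change from B3LYP-D3(BJ)/def2-SVP to B3LYP/def2-SVP//B3LYP-D3(BJ)/def2-SVP moves the barrier, counted from the minimum at the reactant end of the path, by 0.2 kcal/mol, which counts as about the same. The end-to-end value there is a -6.4 kcal/mol reaction energy in electronic energy between the minima at the two ends of the path at B3LYP/def2-SVP//B3LYP-D3(BJ)/def2-SVP in the gas phase.

Then the third level, with a 34.9 kcal/mol barrier in electronic energy above the minimum at the reactant end of the path at M06-2X/def2-TZVP//B3LYP-D3(BJ)/def2-SVP in the gas phase. Its end-to-end value is a -4.7 kcal/mol reaction energy in electronic energy between the minima at the two ends of the path at M06-2X/def2-TZVP//B3LYP-D3(BJ)/def2-SVP in the gas phase. For the shift against the geometry's own level, in electronic energy in the gas phase, the change from B3LYP-D3(BJ)/def2-SVP to M06-2X/def2-TZVP//B3LYP-D3(BJ)/def2-SVP raises the barrier, counted from the minimum at the reactant end of the path, by 3.8 kcal/mol.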